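Two bonds have to break in `C[C@@H]1[C@@H]([N+](=O)[O-])[C@@H:5]2[N:1]=[N:6][C@@:2]1(C)[N:9]=[N:4]2>>C[C@@H]1[C@@H]([N+](=O)[O-])[CH:5]=[N:1][N:6]=[C:2]1C.[N:4]#[N:9]`: C2-N9 and N4-C5. No new pair of atoms is joined. The remaining bonds of the reacting ring change their orders: C2-N6 and C5-N1 each rise to a double bond, N1-N6 drops to a single bond, and N9-N4, drawn as a double bond, ends as the triple bond of dinitrogen. In the reactant, C2 and C5 are bridgeheads linked by three two-atom bridges: the N1-N6 unit, the N9-N4 unit and a pair of carbons, one bearing a nitro group and the other a methyl group. C2 carries a further methyl group. The organic product is a six-membered ring holding two adjacent nitrogen atoms. The step drawn here, read from left to right, is a retro-Diels-Alder loss of dinitrogen from the bicyclic adduct of an azine and an alkene. How high is the saddle point between these two ends? Does one number describe that height, and from which point on the path is it counted?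

A height needs a convention: barriers are counted from the reactant at its lowest located minimum; unless something else is named they are given in electronic energy, in the gas phase, at ωB97M-V/def2-TZVP//B3LYP-D3(BJ)/def2-SVP. In the calculation the step has a barrier in electronic energy above the reactant at its lowest located minimum at ωB97M-V/def2-TZVP//B3LYP-D3(BJ)/def2-SVP in the gas phase that comes to 11.5 kcal/mol. Zero-point energy is the first term to consider: going from electronic energy to electronic energy with zero-point energy at B3LYP-D3(BJ)/def2-SVP in the gas phase lowers the barrier, counted from the reactant at its lowest located minimum, by 1.8 kcal/mol. The corrected height is a barrier in electronic energy with zero-point energy above the reactant at its lowest located minimum at ωB97M-V/def2-TZVP//B3LYP-D3(BJ)/def2-SVP in the gas phase that comes to 9.7 kcal/mol. Enthalpy is the next kind of energy: going from electronic energy to enthalpy at B3LYP-D3(BJ)/def2-SVP in the gas phase lowers the barrier, counted from the reactant at its lowest located minimum, by 1.6 kcal/mol. The computed step then has a barrier in enthalpy above the reactant at its lowest located minimum at ωB97M-V/def2-TZVP//B3LYP-D3(BJ)/def2-SVP in the gas phase that comes to 9.9 kcal/mol.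

The free energy of activation is the free-energy difference between the transition state and the reactant, the quantity that fixes the rate constant in transition-state theory. Here going from electronic energy to free energy (harmonic, 1 atm) at B3LYP-D3(BJ)/def2-SVP in the gas phase lowers the barrier, counted from the reactant at its lowest located minimum, by 1.9 kcal/mol. The step carries a barrier in free energy (harmonic, 1 atm) above the reactant at its lowest located minimum at ωB97M-V/def2-TZVP//B3LYP-D3(BJ)/def2-SVP in the gas phase that comes to 9.6 kcal/mol. The treatment of the low modes is a further choice, and it leads to a barrier in free energy (low modes after Grimme, 1 atm) above the reactant at its lowest located minimum at ωB97M-V/def2-TZVP//B3LYP-D3(BJ)/def2-SVP in the gas phase that comes to 9.5 kcal/mol. The final choice is the standard state, which brings a barrier in free energy (harmonic, 1 M) above the reactant at its lowest located minimum at ωB97M-V/def2-TZVP//B3LYP-D3(BJ)/def2-SVP in the gas phase that comes to 9.6 kcal/mol and a barrier in free energy (low modes after Grimme, 1 M) above the reactant at its lowest located minimum at ωB97M-V/def2-TZVP//B3LYP-D3(BJ)/def2-SVP in the gas phase that comes to 9.5 kcal/mol.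

The reactant is one molecule, so the count starts from that molecule. A second starting point is the minimum at the reactant end of the path, and from it the step has a barrier in electronic energy above the minimum at the reactant end of the path at ωB97M-V/def2-TZVP//B3LYP-D3(BJ)/def2-SVP in the gas phase that comes to 11.5 kcal/mol.

Where does the step lead? The step shows a -37.1 kcal/mol reaction energy in electronic energy between the minima at the two ends of the path at B3LYP-D3(BJ)/def2-SVP in the gas phase. It ends with a -38.8 kcal/mol reaction energy in electronic energy between the minima at the two ends of the path at ωB97M-V/def2-TZVP//B3LYP-D3(BJ)/def2-SVP in the gas phase.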